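`C[C:4]1(C)[CH:8]=[C:6](C(F)F)[CH:3]=[CH:5][S:9]1`

Which bonds change in the step below, and what barrier does it carry? Two methyl groups sit on C4, the saturated ring carbon bonded to S9, and a difluoromethyl group sits on C6, the ring carbon between C8 and C3. The reaction as drawn is `C[C:4]1(C)[CH:8]=[C:6](C(F)F)[CH:3]=[CH:5][S:9]1>>C[C:4](C)=[CH:8]/[C:6](C(F)F)=[CH:3]\[CH:5]=[S:9]`. The step drawn here, read from left to right, is a six-electron ring opening of a 2H-thiopyran, in which the bond from sulfur to the saturated ring carbon breaks, to an open-chain thiocarbonyl compound with a cis middle double bond. The reactant is a six-membered ring of S9, C4, C8, C6, C3 and C5, in which C8-C6 and C3-C5 are drawn double and S9 carries single bonds to C4 and C5. C3, C5 and C8 each bear one hydrogen, and C4 bears none. S9-C4 breaks, which opens the ring. S9-C5 rises to a double bond, C4-C8 rises to a double bond and C6-C3 rises to a double bond, while C8-C6 and C3-C5 drop to single bonds. The product is an open chain: S9 is now a terminal sulfur held by its double bond to C5 alone, and C4 now bears its two methyl groups and a double bond to C8. Electronic energies in the gas phase, barriers from the reactant at its lowest located minimum; both levels on geometries from B3LYP-D3(BJ)/def2-SVP. From M06-2X/def2-TZVP to ωB97M-V/def2-TZVP this step's barrier goes from 31.0 kcal/mol to 32.1 kcal/mol: by +1.1 kcal/mol. Of its class 290 steps are computed alike: for them that move has a median of +1.2 kcal/mol, and eight of ten lie between +0.8 kcal/mol and +1.4 kcal/mol: this step lies inside that span. Take what M06-2X/def2-TZVP gives for the barrier of a next step computed alike, add the class's median, and the result estimates the ωB97M-V/def2-TZVP barrier within an allowance of 0.4 kcal/mol: the sum lay that near in eight of ten or more of the steps counted. This step itself: 31.0 kcal/mol at M06-2X/def2-TZVP against 32.1 kcal/mol at ωB97M-V/def2-TZVP, 1.1 kcal/mol apart; with the median added 32.2 kcal/mol, 0.1 kcal/mol apart: within the allowance. This step belongs to the 290 steps counted.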